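`CC[C@@H:2]1[CH2:3][C:4](c2ccccc2)=[N:5]1`

An ethyl group sits on C2, which also bears one hydrogen and is the stereogenic centre of the reactant, and a phenyl group sits on C4. C3, which lies between them, is a methylene carbon with two hydrogens and no other group, and N5 carries no substituent. The reactant `CC[C@@H]1CC(c2ccccc2)=N1` is a four-membered ring of three carbons and one nitrogen, with a phenyl ring and an ethyl chain as its two substituents. With the labels on, it reads `CC[C@@H:2]1[CH2:3][C:4](c2ccccc2)=[N:5]1`: the ring runs from C2 through C3, C4 and N5 back to C2, and its one double bond joins C4 to N5. The two ring carbons that bear groups are not neighbours: C3 links them on one side and N5 on the other.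

The reaction is `CC[C@@H:2]1[CH2:3][C:4](c2ccccc2)=[N:5]1>>CC/[CH:2]=[N:5]/[C:4](c1ccccc1)=[CH2:3]`. In it C3-C2 breaks and the ring opens; C3-C4 rises to a double bond, N5-C2 rises to a double bond, and C4-N5 drops to a single bond. No bond forms between atoms that were not already joined. The four ring atoms remain linked as an open chain in the order C3, C4, N5, C2. The product `[CH2:3]=[C:4](/[N:5]=[CH:2]/CC)c1ccccc1` is a diene in which nitrogen takes the place of one inner carbon. The phenyl group stays on C4, now an inner carbon of the chain and a neighbour of N5. The ethyl group stays on C2, now an end of the chain, which keeps its one hydrogen and is no longer stereogenic. C3 is now a terminal methylene with its two hydrogens, and N5 still carries no substituent, being bonded to C2 and C4 alone. No atom is gained or lost, and reactant and product are isomers.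

As drawn, this reaction is a four-electron ring opening of a 1-azetine; a card of that class is counted over 34 such reactions that we have computed ourselves, each with a path that joins its two ends; all of them are computed here along the path that forms the new stereogenic double bond in the (E) form, and start from a 2-phenyl-1-azetine with a group at position 4 or a 1-azetine with a group at position 3. At ωB97M-V/def2-TZVP//B3LYP-D3(BJ)/def2-SVP in the gas phase, all energies are electronic; a barrier counts from the minimum at the reactant end of the path. From 27.8 kcal/mol to 36.4 kcal/mol run the middle eight tenths of the card's barriers; the median of all is 33.6 kcal/mol. The card's test on itself: each member is left out in turn and given the median of the others; the mean absolute error is 2.9 kcal/mol, and 41% of the estimates lie within two kcal/mol. The card's estimate for this reaction, made without it, comes to 33.4 kcal/mol. Computed for this reaction itself, the barrier is 35.7 kcal/mol. Against the card's middle eight tenths this barrier lies inside the span. The estimate came out 2.3 kcal/mol too low, a miss smaller than the card's mean error of 2.9 kcal/mol. At the saddle point, for C3-C2 eight of ten of the card's reactions have 2.08 Å to 2.12 Å, the card estimates 2.10 Å, and the calculation gives 2.12 Å. The saddle point is central, judged by how far the bond changes have come.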